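`N#CC[C:5]#[N+:3][S-:7].C[C:4](c1cccnc1)=[CH2:1]`

A student asks: how much does the group on C5 matter for the barrier of this ring closure, and what else changes along with it?

Let us begin with what the drawings show. One member serves as the model: `N#CC[C:5]#[N+:3][S-:7].C[C:4](c1cccnc1)=[CH2:1]>>C[C@:4]1(c2cccnc2)[S:7][N:3]=[C:5](CC#N)[CH2:1]1`. Every member uses the same alkene, `[CH2:1]=[C:4](C)c1cccnc1`. Its C1 is a bare methylene end, and its C4 carries a methyl group and a pyridine ring. The other partner is a chain of C5, N3 and S7, with a formal positive charge on N3 and a formal negative charge on S7. The varied group sits directly on C5, which is one of the reacting atoms. Two bonds form, C5-C1 and S7-C4. C1-C4 drops to a single bond, and C5-N3 is drawn triple in the reactant and double in the product. The drawn product holds a five-membered ring of C1, C4, S7, N3 and C5.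

The members fall into three kinds as drawn. In the difluoromethyl and trifluoromethyl members, fluorine atoms stand on the carbon bound to C5. In the cyanomethyl member, a methylene carbon stands on C5 and carries the cyano group. In the methyl member, the carbon on C5 bears hydrogens alone.

What should that do to the barrier? The forecaster reasoned that an electron-withdrawing group on C5 would lower the dipole's empty orbital and bring the barrier down. The forecaster expected that the trifluoromethyl member would have the lowest barrier, because its group should exert the strongest inductive pull on C5. It expected the difluoromethyl member next, with a group that should withdraw less but still strongly. The cyanomethyl member should come third, with a pull weakened by the distance of its cyano group from C5. The forecaster judged that the methyl member would have the highest barrier, because a purely donating group should leave the dipole least electrophilic.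

Now for the numbers, with one convention first: barriers are counted from the separated molecules; unless something else is named they are given in electronic energy, in the gas phase, at ωB97M-V/def2-TZVP//B3LYP-D3(BJ)/def2-SVP. On the order of the four barriers, the blind forecast that the barriers would rise in the order the trifluoromethyl member, the difluoromethyl member, the cyanomethyl member and the methyl member holds as far as the calculation tells them apart: in rising order of the barrier in electronic energy above the separated molecules at ωB97M-V/def2-TZVP//B3LYP-D3(BJ)/def2-SVP in the gas phase: the trifluoromethyl member, 4.4 kcal/mol, and the difluoromethyl member, 4.5 kcal/mol, about the same; the cyanomethyl member, 6.1 kcal/mol; the methyl member, 9.9 kcal/mol. The four members span a range of 5.5 kcal/mol between the lowest and the highest value of the barrier in electronic energy above the separated molecules at ωB97M-V/def2-TZVP//B3LYP-D3(BJ)/def2-SVP in the gas phase in the series.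

Which other quantity moves from member to member? Take the energy of the whole reaction first. In rising order of the reaction energy in electronic energy between the separate, relaxed molecules of the two sides at ωB97M-V/def2-TZVP//B3LYP-D3(BJ)/def2-SVP in the gas phase: the trifluoromethyl member, -59.5 kcal/mol; the difluoromethyl member, -58.1 kcal/mol; the cyanomethyl member, -55.8 kcal/mol; the methyl member, -48.0 kcal/mol. Does the reaction energy go along with the barrier here? Among the four members, in every pair that differs in both, the lower barrier in electronic energy above the separated molecules at ωB97M-V/def2-TZVP//B3LYP-D3(BJ)/def2-SVP in the gas phase goes with the lower reaction energy between the separate, relaxed molecules of the two sides.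

Now the transition state, with one term to fix: by bond order is meant the Wiberg bond order in the IAO basis, at B3LYP-D3(BJ)/def2-SVP. The transition state is early in all four members. Two members give a sense of scale. C5-C1 has made 31% of its change in bond order at the transition state of the methyl member, and S7-C4 has made 21% of its change in bond order. C5-C1 has made 28% of its change in bond order at the transition state of the trifluoromethyl member, and S7-C4 has made 15% of its change in bond order.

In distances, the optimised structures have C5-C1 measuring 2.21 Å at the transition state of the cyanomethyl member and C5-C1 measuring 2.18 Å at the transition state of the methyl member. Alongside them stand C5-C1 measuring 2.19 Å at the transition state of the difluoromethyl member and C5-C1 measuring 2.20 Å at the transition state of the trifluoromethyl member. Now turn to the S7-C4 distance. In rising order of the length of S7-C4 at the transition state: the methyl member, 2.94 Å; the cyanomethyl member, 3.10 Å; the difluoromethyl member, 3.23 Å, and the trifluoromethyl member, 3.24 Å, about the same. Does the S7-C4 distance go along with the barrier here? Among the four members, in every pair that differs in both, the lower barrier in electronic energy above the separated molecules at ωB97M-V/def2-TZVP//B3LYP-D3(BJ)/def2-SVP in the gas phase goes with the longer S7-C4 distance at the transition state.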